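Which bonds have to be made and broken in `CC(=O)OC[C:3]#[N+:1][N-:2][C:7](c1ccccc1)=[O:5]>>CC(=O)OC[c:3]1[n:1][n:2][c:7](-c2ccccc2)[o:5]1`?

As drawn, from left to right, this step is a ring closure of an N-acyl nitrile imine to a 1,3,4-oxadiazole.

C3-O5 has to be made: it is the one new bond, and it joins the two ends of a chain of five atoms. Three further bonds stay in place and change their order, and as drawn nothing comes apart.

Read that chain from one end in the reactant, `CC(=O)OC[C:3]#[N+:1][N-:2][C:7](=[O:5])c1ccccc1`. C3 is a carbon with two neighbours: a methylene group on one side and, on the other, N1, to which it is joined by a triple bond. The methylene group carries the single-bonded oxygen of an ester group, an acetate. N1 bears the formal positive charge and has two neighbours, C3 and N2. N2 bears the formal negative charge and is bonded to N1 and C7. C7 is a carbonyl carbon: it holds O5 by a double bond and carries a phenyl group as its third substituent. O5 is bonded to C7 alone and stands at the other end of the chain from C3.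

In the product, C3-O5 closes a five-membered ring of C3, N1, N2, C7 and O5. Written with localized bonds, C3-N1 is a double bond there, N2-C7 gains double-bond character, and C7-O5 drops to a single bond. O5 now bridges C3 and C7, C3 bears the methylene group, C7 bears the phenyl group, and both formal charges are gone. The ester group and the phenyl group are drawn the same on both sides.

Counted from the reactant at its lowest located minimum; in this class one molecule passes through the saddle point; all at B3LYP-D3(BJ)/def2-SVP, geometries and harmonic frequencies too, as an ideal gas at 298.15 K and 1 atm. The Gibbs free energy of activation is the electronic barrier plus the changes in zero-point energy and thermal enthalpy, plus the entropy term, which is minus the temperature times the change in entropy. A correction of +0.8 kcal/mol leads from 6.6 kcal/mol in electronic energy to 7.4 kcal/mol in free energy. One molecule keeps its translation and nearly all its rotation: the entropy term alone comes to +1.9 kcal/mol. 97 reactions counted for the class: a median correction of +0.8 kcal/mol, four in five between +0.4 kcal/mol and +1.4 kcal/mol; here it lies inside that range. Adding 0.8 kcal/mol to the electronic barrier of each of these reactions gave the one in free energy to within 0.6 kcal/mol in at least four cases in five: the margin to keep. Here: 7.4 kcal/mol by the sum, 7.4 kcal/mol by the calculation: 0.0 kcal/mol apart, inside the margin.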